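`CC[C@@H:2]1[CH2:9][C:6](C(F)(F)F)=[N:8]1>>CC/[CH:2]=[N:8]/[C:6](C(F)(F)F)=[CH2:9]`

`CO[C@H:2]1[CH2:9][C:6](C(F)(F)F)=[N:8]1>>CO/[CH:2]=[N:8]/[C:6](C(F)(F)F)=[CH2:9]`

The two reactions shown share their class: either one, taken from left to right as drawn, is a four-electron ring opening of a 1-azetine.

Both the ethyl member and the methoxy member have the same four reacting atoms, C2, C9, C6 and N8, and in both a trifluoromethyl group is attached to C6. On the left-hand side of each reaction these four atoms form a four-membered ring, in which C6 is doubly bonded to N8 and C9 is a ring methylene between C2 and C6. On the right-hand side stands an open chain, running from C2 through N8 and C6 to C9, which is now a terminal methylene end. The same changes apply to both members. The bond C9-C2 breaks, and with it the ring is gone. N8-C2 rises to a double bond, C9-C6 rises to a double bond, and C6-N8 drops to a single bond. The one group that is changed is the group on C2: an ethyl group, joined through carbon, in the ethyl member, and a methoxy group, joined through oxygen, in the methoxy member. On each side this group sits directly on C2, an atom whose bonds change: on the left-hand side C2 is a ring atom, and on the right-hand side it is the end of the chain.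

The same structures, optimised at B3LYP-D3(BJ)/def2-SVP, are used for both kinds of energy, and the harmonic frequencies come from that level; a reaction energy is, for both members, the difference between the reactant and the product, each at its lowest located minimum, left-hand side subtracted from right-hand side; lower means further towards the negative; at 1.0 kcal/mol or less apart, two reaction energies are too close to call; only the kind of energy changes; level and medium stay B3LYP-D3(BJ)/def2-SVP and the gas phase; free energy is meant at 298.15 K, with each molecule as an ideal gas at 1 atm.

The reaction energies in electronic energy are -10.2 kcal/mol (the ethyl member) and -21.1 kcal/mol (the methoxy member); the difference comes to 10.9 kcal/mol, and the lower value belongs to the methoxy member.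

In free energy, -11.6 kcal/mol is computed as the reaction energy of the ethyl member, -21.6 kcal/mol as that of the methoxy member; the difference comes to 10.0 kcal/mol, and the lower value belongs to the methoxy member.

Run the methoxy member's reaction forwards and the ethyl member's backwards, on paper: the energy of that exchange is the methoxy member's reaction energy less the ethyl member's.

The ethyl member's reaction energy shifts by -1.4 kcal/mol between electronic energy and free energy; the methoxy member's shifts by -0.5 kcal/mol; the difference reads -10.9 kcal/mol in electronic energy and -10.0 kcal/mol in free energy and so changes by 0.9 kcal/mol.

Within the class (313 counted pairs from 264 reactions), the median shift of a reaction energy is 1.5 kcal/mol in size, the median change of a difference 0.4 kcal/mol; eight in ten differences change by 1.0 kcal/mol or less; for the 232 pairs that can be ranked in electronic energy, the ranking in free energy is the same in 198, reversed in none and too close to call in 34; that count includes this pair.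

If a further pair from the class is to be judged, carry the difference in electronic energy over unchanged; eight times out of ten the difference in free energy lies within 1.0 kcal/mol of that; the lower member stays the lower in 198 of 232 pairs that can be ranked; for a single reaction energy the median shift is 1.5 kcal/mol, two times the difference's 0.4 kcal/mol or more; agreement between the two settings is counted; the accuracy of the harmonic treatment is a separate matter.

The rule, applied to this pair, misses by 0.9 kcal/mol, within the 1.0 kcal/mol allowed; and the methoxy member keeps the lower reaction energy from electronic energy to free energy.

How often such an estimate holds was counted on some computed cases of the class; for further cases it may hold less often.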